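`CCC(=O)[C:4]1=[CH:6][CH2:1]S[CH2:3]1`

I start with what is drawn. The reactant ring has five atoms, one of them sulfur. C4 carries the propanoyl ketone and is double-bonded to C6. C1 and C3 both flank the sulfur, and C3 is joined to C4. H1 sits on C1. H3 sits on C3. Here is the step: `CCC(=O)[C:4]1=[CH:6][CH2:1]S[CH2:3]1>>CCC(=O)[c:4]1[cH:6][cH:1]s[cH:3]1.[H][H]`. The step drawn here, read from left to right, is a loss of dihydrogen from a five-membered ring (a 1,4-elimination across the ring). So H1-C1 breaks, C3-H3 breaks, and H1-H3 forms. In the product ring, C1-C6 rises to a double bond, C4-C3 rises to a double bond, and C6-C4 drops to a single bond.

Now for what one would expect from these structures alone. The forecaster reasoned that H1 and H3 would meet directly in a single cyclic transition state. It concluded that no intermediate would form, and that the path would run as one continuous stage. The forecaster argued that two strong carbon-hydrogen bonds would have to be partly broken before the ring could gain its stabilization, and that this would fix the height of the barrier. The ketone should break the symmetry between the two ends of the ring. The forecaster reasoned, mistakenly, that negative character on C3 would spread into the conjugated ketone; it is charge on C1, not on C3, that can reach the carbonyl through the double bond. On that mistaken premise, C3-H3 should stretch first, with H1-C1 and H1-H3 following. The forecaster judged that the transition state would sit near the middle of the path, since all three bonds would be partly changed there.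

Now I follow the path myself. I fix my terms. Energies are given in electronic energy at B3LYP-D3(BJ)/def2-SVP in the gas phase and a barrier is counted from the minimum at the reactant end of the path, unless something else is named. By bond order is meant the Wiberg bond order in the IAO basis.

The three bonds to watch are H1-H3, H1-C1 and C3-H3. The point at 3% of the stretch of the path in which the bonds change has an electronic energy at B3LYP-D3(BJ)/def2-SVP in the gas phase of 30.3 kcal/mol above the minimum at the reactant end of the path, with 1.58 Å for H1-H3 (bond order 0.04), 1.20 Å for H1-C1 (0.86), 1.18 Å for C3-H3 (0.88).

Where does the transition state lie? 37% of the stretch of the path in which the bonds change lies before the transition state. The blind forecast that the transition state would be central holds: early or late is judged here by the bond orders: on average the three forming and breaking bonds have come 50% of their way at the transition state (early under 40%, late over 60%), which makes it central; the place on the way, in per cent of the stretch, is a second measure.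

How high is it? The calculation gives a barrier of 62.8 kcal/mol in electronic energy above the minimum at the reactant end of the path at ωB97M-V/def2-TZVP//B3LYP-D3(BJ)/def2-SVP in the gas phase. The path itself has a barrier of 59.7 kcal/mol in electronic energy above the minimum at the reactant end of the path at B3LYP-D3(BJ)/def2-SVP in the gas phase. The blind forecast of 44.0 kcal/mol for the barrier in electronic energy above the minimum at the reactant end of the path at B3LYP-D3(BJ)/def2-SVP in the gas phase lies 15.7 kcal/mol under the calculated value.

Do the bonds change together or one after the other? Along the path H1-C1 and C3-H3 change together. The blind forecast that C3-H3 would change before H1-H3 along the path stays open: the calculation does not settle it. And the shape of the path: the forecast that the path would run in one stage holds: along the path the bonds change in one stage.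

Now I check H1-H3, H1-C1 and C3-H3 again. The point at 77% of the stretch of the path in which the bonds change has an electronic energy at B3LYP-D3(BJ)/def2-SVP in the gas phase of 44.2 kcal/mol above the minimum at the reactant end of the path, with 0.78 Å for H1-H3 (bond order 0.87), 1.96 Å for H1-C1 (0.09), 1.93 Å for C3-H3 (0.09). From the point at 77% of that stretch the energy has 30.0 kcal/mol yet to fall to the minimum at the product end of the path. The step carries a 14.2 kcal/mol reaction energy in electronic energy between the minima at the two ends of the path at B3LYP-D3(BJ)/def2-SVP in the gas phase.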